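Both reactions start from the same azide, `C=C[N:8]=[N+:4]=[N-:5]`, with a vinyl group on N8. One alkene is `C/[CH:6]=[CH:2]\OC(F)(F)F`: C2 carries the trifluoromethoxy group and C6 a methyl group. The other is `C/[CH:6]=[CH:2]\C(=O)CC`: C2 carries the propanoyl group and C6 again a methyl group. Only the group on C2 differs, and C2 is itself a reacting atom.

What happens to these atoms? For the trifluoromethoxy member the reaction is drawn as `C=C[N:8]=[N+:4]=[N-:5].C/[CH:6]=[CH:2]\OC(F)(F)F>>C=C[N:8]1[N:4]=[N:5][C@@H:6](C)[C@H:2]1OC(F)(F)F`. N8-C2 forms, N5-C6 forms, and the new ring holds five atoms: N8, N4, N5, C6 and C2. The propanoyl member closes the same ring.

What should the change do to the barrier? The forecaster reasoned that the carbonyl of the propanoyl group would pull electron density out of the alkene and lower its empty orbital. It reasoned that this polarized alkene would offer C6 to the terminal nitrogen N5, which is probably mistaken as a polarity match, since the nucleophilic end of an azide is the substituted nitrogen, here N8. The forecaster expected the trifluoromethoxy alkene to behave close to a plain olefin, with the oxygen lone pairs damped by the trifluoromethyl group. It mistakenly held that any weak donation from that oxygen should polarize the alkene the opposite way to the one these two new bonds need; such donation in fact makes C6 the nucleophilic carbon, which suits the azide's electrophilic end, N5. The forecaster concluded that the propanoyl member would have the lower barrier and that the gap between the two would be clear.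

The level is ωB97M-V/def2-TZVP//B3LYP-D3(BJ)/def2-SVP in the gas phase, the energies are given in electronic energy and a barrier is counted from the separated molecules, unless something else is named. The blind forecast that the propanoyl member would have the lower barrier holds: the barrier in electronic energy above the separated molecules at ωB97M-V/def2-TZVP//B3LYP-D3(BJ)/def2-SVP in the gas phase for the propanoyl member, 19.8 kcal/mol, is lower than that for the trifluoromethoxy member, 21.6 kcal/mol. The size of the gap: the blind forecast of 3.0 kcal/mol for the gap by which the propanoyl member would lie below the other, both barriers taken in electronic energy above the separated molecules at ωB97M-V/def2-TZVP//B3LYP-D3(BJ)/def2-SVP in the gas phase, came out 1.2 kcal/mol too large, which counts as a hit. Set side by side, the barrier in electronic energy above the separated molecules at ωB97M-V/def2-TZVP//B3LYP-D3(BJ)/def2-SVP in the gas phase of the trifluoromethoxy member lies 1.8 kcal/mol above that of the propanoyl member.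

Now the transition states. The bond orders are of Wiberg's kind, in the IAO basis, at B3LYP-D3(BJ)/def2-SVP. At both transition states the reacting atoms form a ring of five atoms. Take N8-C2, at the carbon that carries the changed group, along with the overall progress of the two forming bonds. The two members are about the same in the mean share of their change in bond order that the two forming bonds have made, the share of its change in bond order that N8-C2 has made and the synchronicity, all at the transition state.

Next comes the bond at the methyl-bearing carbon. The share of its change in bond order that N5-C6 has made at the transition state of the propanoyl member, 46%, is larger than that at the transition state of the trifluoromethoxy member, 40%.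

Where on the path do the two saddle points stand? The transition state is early in both members.

Where does each step end? The reaction energy in electronic energy between the separate, relaxed molecules of the two sides at ωB97M-V/def2-TZVP//B3LYP-D3(BJ)/def2-SVP in the gas phase for the trifluoromethoxy member, -35.0 kcal/mol, is lower than that for the propanoyl member, -33.4 kcal/mol.

And the barriers from the method of the geometries? The barrier in electronic energy above the separated molecules at B3LYP-D3(BJ)/def2-SVP in the gas phase for the propanoyl member, 13.7 kcal/mol, and that for the trifluoromethoxy member, 14.6 kcal/mol, are about the same.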